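`C/[C:3](O)=[C:7](/N)[C:1](=[O:8])[OH:2]`

What does a hydroxy group on C3, in place of a hydrogen, do to the barrier of a four-membered-ring shift of a hydroxyl from C1 to C3?

Note to self, structures before anything. The hydroxy member starts from `C/[C:3](O)=[C:7](/N)[C:1](=[O:8])[OH:2]` and ends at `C[C:3](O)([OH:2])[C:7](N)=[C:1]=[O:8]`. The hydrogen member starts from `C/[CH:3]=[C:7](/N)[C:1](=[O:8])[OH:2]` and ends at `C[CH:3]([OH:2])[C:7](N)=[C:1]=[O:8]`. Both members carry a methyl on C3, an amino group on C7 and the acid group at C1.

What happens in both: O2 leaves the acid carbon and lands on the alkene carbon. C1-O2 breaks. C3-O2 forms. The alkene bond C7-C3 drops to a single bond, and C1-C7 rises to a double bond, which leaves a ketene unit at C1 in the product. The reacting atoms C1, O2, C3 and C7 make up a ring of four atoms at the transition state.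

Where does the change sit? Directly on C3, an atom that gains a bond. In the hydroxy member C3 ends up carrying two hydroxyl groups.

Open questions: how high is each barrier? How far has each of the two bonds to O2 come at the saddle point? Where does the step end in energy?

Convention for the energies: barriers are counted from the minimum at the reactant end of the path; unless something else is named they are given in electronic energy, in the gas phase, at ωB97M-V/def2-TZVP//B3LYP-D3(BJ)/def2-SVP. For the barrier, the calculation gives that going from the hydrogen member to the hydroxy member lowers the barrier in electronic energy above the minimum at the reactant end of the path at ωB97M-V/def2-TZVP//B3LYP-D3(BJ)/def2-SVP in the gas phase by 11.3 kcal/mol, from 70.8 kcal/mol to 59.5 kcal/mol.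

Now the transition states. On terms: the bond orders are of Wiberg's kind, in the IAO basis, at B3LYP-D3(BJ)/def2-SVP. The changed group stands on C3. C3-O2 is the bond to ask about, then C1-O2. By the calculation, the two members are about the same in the mean share of their change in bond order that the two forming and breaking bonds have made, the share of its change in bond order that C3-O2 has made and the share of its change in bond order that C1-O2 has made, all at the transition state. As for the place on the path, the transition state is central in both members.

How evenly do the bonds change? The calculation gives a synchronicity of 0.98 at the transition state of the hydroxy member, and beside it a synchronicity of 0.93 at the transition state of the hydrogen member.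

Where does the step end? According to the calculation, the reaction energy in electronic energy between the minima at the two ends of the path at ωB97M-V/def2-TZVP//B3LYP-D3(BJ)/def2-SVP in the gas phase for the hydrogen member, 31.8 kcal/mol, and that for the hydroxy member, 32.8 kcal/mol, are about the same.

One check at the level of the geometries themselves. The calculation gives a 61.7 kcal/mol barrier in electronic energy above the minimum at the reactant end of the path at B3LYP-D3(BJ)/def2-SVP in the gas phase for the hydroxy member. Its counterpart is a 71.5 kcal/mol barrier in electronic energy above the minimum at the reactant end of the path at B3LYP-D3(BJ)/def2-SVP in the gas phase for the hydrogen member.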